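In `CC(C)C/[CH:1]=[CH:6]/[CH2:9][O:3][C:4](C(Cl)(Cl)Cl)=[NH:7]>>CC(C)C[C@H:1]([CH:6]=[CH2:9])[NH:7][C:4](C(Cl)(Cl)Cl)=[O:3]`, N7-C1 forms and O3-C9 breaks. The step drawn here, read from left to right, is a [3,3]-sigmatropic rearrangement of an allylic imidate to an amide (the Overman type).

What does the reactant `CC(C)C/[CH:1]=[CH:6]/[CH2:9][O:3][C:4](=[NH:7])C(Cl)(Cl)Cl` hold at its reacting atoms? C1 carries the isobutyl group and one hydrogen, and it shares the carbon-carbon double bond with C6. C6 is joined to C9, a methylene carbon, and C9 carries O3. O3 is joined to C4, which bears the trichloromethyl group and a double bond to N7, and N7 carries one hydrogen.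

What is new in the product `[CH2:9]=[CH:6][C@@H:1](CC(C)C)[NH:7][C:4](=[O:3])C(Cl)(Cl)Cl`? C1 now bears N7 beside its hydrogen and the isobutyl group, and it is a stereocentre as drawn. C9-C6 rises to a double bond and C6-C1 drops to a single bond, which gives a terminal vinyl group on C1. C4-O3 rises to a double bond and N7-C4 drops to a single bond, which gives an amide.

Which ring do the reacting atoms form? At the saddle point, C1, C6, C9, O3, C4 and N7 form a ring of six atoms, a chair.

Barriers from the reactant at its lowest located minimum, in electronic energy, in the gas phase, on geometries optimised at B3LYP-D3(BJ)/def2-SVP. From B3LYP/def2-SVP to B3LYP-D3(BJ)/def2-SVP this step's barrier goes from 33.6 kcal/mol to 29.0 kcal/mol: by -4.6 kcal/mol. Over 211 steps of the class, computed alike, that change has a median of -3.6 kcal/mol; its middle eight tenths run from -6.0 kcal/mol to -2.0 kcal/mol: this step lies inside that span. For a next step of this class computed alike, add the class's median to its barrier at B3LYP/def2-SVP and allow 2.4 kcal/mol either way for the barrier at B3LYP-D3(BJ)/def2-SVP: in the class itself that held for eight of ten or more of the steps. If nothing is added, this step's barrier at B3LYP/def2-SVP is 4.6 kcal/mol off the one at B3LYP-D3(BJ)/def2-SVP; once the median is added the distance is 1.0 kcal/mol (the sum: 30.0 kcal/mol): within the allowance. The 211 steps counted include this step.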